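Start with what each reacting atom carries in `C[C@:7]1(C(F)F)[CH2:6][C:2](=O)[O:4]1`. What sits on C7? A methyl group and a difluoromethyl group, alongside its ring bonds to C6 and O4, and you can see a stereocentre drawn there as well. The carbon of the difluoromethyl group carries two fluorines and one hydrogen, and it stands right next to C7. What about C6? It is a methylene, with two hydrogens and no other group, lying between C7 and C2. C2 is the carbonyl carbon: it holds a doubly bonded oxygen, and its single bond to O4 completes the ester link. O4 is bonded to C2 and C7 and to nothing else. The ring of the reactant has four members.

Now you can read the whole change as drawn: `C[C@:7]1(C(F)F)[CH2:6][C:2](=O)[O:4]1>>C[C:7](C(F)F)=[CH2:6].O=[C:2]=[O:4]`. As drawn, from left to right, this step is a loss of carbon dioxide from a beta-lactone ([2+2] cycloreversion to an alkene).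

What has to happen to the bonds? Read the two sides against each other. On the left C6 is bonded to C2, and on the right those two atoms stand in separate molecules, so C6-C2 breaks. In the same way C7-O4 breaks, with C7 in one product and O4 in the other. That gives you two bonds that break, and they share no atom. Does a bond appear between atoms that were apart? No: each of the remaining ring bonds joins atoms that were already neighbours. C6-C7 rises to a double bond, and O4-C2 rises to a double bond.

Where do the groups end up? In the alkene `[CH2:6]=[C:7](C)C(F)F`, C7 keeps its methyl group and its difluoromethyl group, and C6 keeps its two hydrogens as a terminal methylene. The stereocentre drawn at C7 has no counterpart in this product, where C7 carries the double bond. In `O=[C:2]=[O:4]`, C2 holds two oxygens: the carbonyl oxygen it had from the start, and O4.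

Now, where on the path between these structures does the saddle point lie, and where does this step stand among its like?

Energies are electronic, at B3LYP-D3(BJ)/def2-SVP in the gas phase, counted from the minimum at the reactant end of the path; how far a bond has come means the share made of its change in Wiberg bond order between the path's two ends. This step's barrier is 38.3 kcal/mol and its reaction energy -11.6 kcal/mol. At the saddle point C6-C2 measures 1.79 Å (bond order 0.55) and C7-O4 measures 2.14 Å (bond order 0.19). On the mean the two breaking bonds have come 60% of their way at the saddle point; the 142 steps of its class computed alike show a median of 59%, eight of ten between 57% and 60%: this step lies at the upper edge of that span, within a point of its end. Up to a reaction energy of -14.7 kcal/mol, their median, these steps make up the more downhill half, with saddle points at a median of 59%; the other half at 59%: within a point of each other: in this class the two halves do not part; this step is of the less downhill half. Beside two other classes computed alike, from the most downhill on, each with its median reaction energy and the median of how far the bonds have come at its saddle points: an allylboration of an aldehyde, 67 steps: -36.4 kcal/mol, 38%; this step's class, 142 steps: -14.7 kcal/mol, 59%; a [2+2] cycloreversion of a beta-lactone to a ketene and a carbonyl compound, 143 steps: +25.4 kcal/mol, 62%. In 0 of every 100 steps of this step's class the bond that stands in C6-C2's place is further along at the saddle point than the one in C7-O4's, in 98 the other way round; in 2 the two are level or no call can be made; in this step C7-O4 is the further along. In this step's class the bonds have come within 2 points of the class's median in eight of ten or more of the steps: so much to allow for on a next step of the class.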